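Start with what the forecaster could see, and what not: it had the two structures, the bonds that change, the level, the medium and the question, and it had no number from the calculation, neither an energy nor a length nor a charge. You can look at the same drawing: `Fc1cccc([N:3]=[N+:8]=[N-:7])c1.O=C(C(F)(F)F)[CH:5]=[CH2:2]>>O=C(C(F)(F)F)[C@@H:5]1[N:7]=[N:8][N:3](c2cccc(F)c2)[CH2:2]1`. The step drawn here, read from left to right, is a 1,3-dipolar cycloaddition of an azide to an alkene. Partner A is `[N-:7]=[N+:8]=[N:3]c1cccc(F)c1`, which bears N3, N7 and N8, and partner B is `[CH2:2]=[CH:5]C(=O)C(F)(F)F`, which bears C2 and C5.

What can you read off this drawing? N3 is the nitrogen on the aryl ring, N7 is the terminal nitrogen, and N8 stands between them. C2 is the methylene end of the vinyl group, and C5 carries the trifluoromethyl ketone. Two bonds form, N3-C2 and N7-C5, and the C2-C5 and N3-N8 double bonds drop to single bonds. Count round the product ring and you pass N3, N8, N7, C5 and C2, which makes five atoms. The path under study is s-cis: the carbonyl oxygen lies on the same side of its bond to C5 as the double bond C2-C5.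

How did the forecaster go from there? The forecaster reasoned that the ketone would pull electron density out of the double bond. It reasoned that C2 would be the electrophilic end and that the azide nitrogens would act as the nucleophilic partners. Attack at C2 should put negative charge where the ketone could stabilise it. The forecaster therefore expected N7-C5 to be longer than N3-C2 at the transition state. It judged the ketone to be strongly activating. It reasoned that the s-cis arrangement would keep the carbonyl conjugated with the alkene, and it set its barrier by that activation. The forecaster pictured new bonds still short of their final lengths and an alkene only partly pyramidalized. It concluded that the transition state would be central.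

Now turn to the calculation. It locates a transition state with a single imaginary frequency of 383i cm-1, and along the path the bonds change in one stage. What about the bond to the methylene end? The optimised structure has N3-C2 at 2.00 Å at the transition state, and the forecast of 2.08 Å for N3-C2 proved 0.08 Å too long, which counts as a hit. Move across the ring to the carbon with the ketone: here the structure has N7-C5 at 2.28 Å, and the forecast of 2.38 Å for N7-C5 proved 0.10 Å too long, which counts as a hit. For comparison, the path finishes with N3-C2 at 1.46 Å at the product end of the path and N7-C5 at 1.51 Å.

How far have these bonds come? You need a scale for that, and here the charges are IAO charges and the bond orders are of Wiberg's kind, in the IAO basis, at B3LYP-D3(BJ)/def2-SVP. The saddle point carries a bond order of 0.41 for N3-C2 at the transition state and a bond order of 0.29 for N7-C5. Beside them stand a bond order of 1.38 for N3-N8, a bond order of 1.46 for C2-C5 and a bond order of 2.15 for N7-N8. N3-C2 has covered 43% of the way to its product bond order, and N7-C5 has covered 30% of the way to its product bond order. The two forming bonds have made 36% of their change in bond order on average, and the structure has a synchronicity of 0.83 at the transition state. The blind forecast that the transition state would be central does not hold: the transition state is early.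

What about the energies? Here energies are given in electronic energy at M06-2X/def2-TZVP//B3LYP-D3(BJ)/def2-SVP in the gas phase and a barrier is counted from the separated molecules, unless something else is named. Where does the step end? The calculation has a -24.1 kcal/mol reaction energy at M06-2X/def2-TZVP//B3LYP-D3(BJ)/def2-SVP in the gas phase, in electronic energy, between the separate, relaxed molecules of the two sides. Now split the saddle point into the cost of bending each molecule and the attraction between them: the 18.6 kcal/mol of electronic energy to distort partner A, the 6.5 kcal/mol of electronic energy to distort partner B and the electronic interaction energy of -16.5 kcal/mol between them add up to the barrier of 8.6 kcal/mol in electronic energy above the separated molecules at B3LYP-D3(BJ)/def2-SVP in the gas phase. What does a continuum around the molecules do? At B3LYP-D3(BJ)/def2-SVP, in electronic energy, the SMD (solvation model based on density) continuum model of acetonitrile in place of the gas phase lowers the barrier, counted from the separated molecules, by 1.5 kcal/mol. At B3LYP-D3(BJ)/def2-SVP, in electronic energy, a conductor-like polarizable continuum model of acetonitrile in place of the gas phase moves the barrier, counted from the separated molecules, by 0.0 kcal/mol: the two values count as about the same.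

So how high is the barrier itself? One set of structures, the saddle point and the minima on both sides as optimised at B3LYP-D3(BJ)/def2-SVP, gives a barrier in electronic energy above the separated molecules in the gas phase of 8.6 kcal/mol at B3LYP-D3(BJ)/def2-SVP, 13.4 kcal/mol at M06-2X/6-311+G(d,p), 8.0 kcal/mol at PBE0-D3(BJ)/def2-SVP, 13.8 kcal/mol at ωB97X-D/6-311+G(d,p) and 16.5 kcal/mol at M06-2X/def2-TZVP. The blind forecast of 14.0 kcal/mol for the barrier in electronic energy above the separated molecules at M06-2X/def2-TZVP//B3LYP-D3(BJ)/def2-SVP in the gas phase proved 2.5 kcal/mol too low.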